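`C[C:8]1=[C:10](c2ccccc2)[C@H:6]2[O:11][C:1](=O)[C@:7]1(Cl)[CH:9]=[CH:2]2>>O=[C:1]=[O:11].C[c:8]1[c:7](Cl)[cH:9][cH:2][cH:6][c:10]1-c1ccccc1`

`C[C:8]1=[C:10](C(F)(F)F)[C@H:6]2[O:11][C:1](=O)[C@:7]1(Cl)[CH:9]=[CH:2]2>>O=[C:1]=[O:11].C[c:8]1[c:7](Cl)[cH:9][cH:2][cH:6][c:10]1C(F)(F)F`

The two reactions shown share their class: either one, taken from left to right as drawn, is a retro-Diels-Alder loss of carbon dioxide from the bicyclic adduct of a 2-pyrone and an alkyne.

The single change between the two: C10 carries a phenyl group in the phenyl member and a trifluoromethyl group in the trifluoromethyl member. Left-hand side, in each member: one bicyclic lactone with bridgeheads C6 and C7, joined by three two-atom bridges. These are C8-C10, drawn double; C9-C2, drawn double; and O11-C1, with the carbonyl on C1. C7 bears chlorine and C8 a methyl group. Right-hand side, in each member: two molecules, carbon dioxide and a benzene ring. Carbon dioxide holds C1, O11 and the carbonyl oxygen. The ring is built from C2, C6, C7, C8, C9 and C10.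

For both members, C7-C1 and C6-O11 break, and no new bond joins atoms that are unbonded on the left. O11-C1 rises to a double bond. C7-C8, C7-C9, C2-C6 and C6-C10, single on the left, gain double-bond character as ring bonds of the benzene. C8-C10 and C9-C2, double on the left, are benzene ring bonds on the right.

The changed group stands on C10 on both sides, and none of its own bonds change. C10 is an end of C8-C10 and C6-C10, and it is bonded to C6, an end of the broken C6-O11. On the right, the group sits on the ring carbon between C6 and C8.

Reactants and products keep the structures optimised at B3LYP-D3(BJ)/def2-SVP, at whichever level their energy is computed; only the level changes; the reaction energies stay electronic and in the gas phase; both reaction energies are defined alike: the difference between the separate, relaxed molecules of the two sides, with the left-hand side subtracted; reaction energies are ranked with their signs, the more negative being the lower, and not ranked at 1.0 kcal/mol or less apart.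

For the reaction energy at M06-2X/def2-TZVP the calculation returns -47.0 kcal/mol for the phenyl member and -50.1 kcal/mol for the trifluoromethyl member; the difference comes to 3.1 kcal/mol, and the lower value belongs to the trifluoromethyl member.

The phenyl member has a reaction energy of -44.2 kcal/mol at ωB97M-V/def2-TZVP, the trifluoromethyl member one of -46.7 kcal/mol: a difference of 2.5 kcal/mol, and the trifluoromethyl member lies lower.

Subtracting the phenyl member's reaction energy from the trifluoromethyl member's gives the energy of a formal exchange: the trifluoromethyl member's reaction forwards, the phenyl member's backwards.

The shifts from M06-2X/def2-TZVP to ωB97M-V/def2-TZVP are +2.8 kcal/mol (the phenyl member) and +3.4 kcal/mol (the trifluoromethyl member); the difference between the two changes by 0.6 kcal/mol, from -3.1 kcal/mol to -2.5 kcal/mol.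

For this class the count runs over 329 pairs, which draw on 247 reactions: signs aside, the median is 2.7 kcal/mol for a reaction energy's shift and 0.2 kcal/mol for a difference's change, and 0.3 kcal/mol bounds the change in eight pairs out of ten; 245 pairs can be ranked at M06-2X/def2-TZVP, and at ωB97M-V/def2-TZVP the ranking is unchanged in 231, reversed in none and lost, as too close, in 14; this pair is one of the pairs counted for the class.

For a pair of the class that was not counted, take the difference at ωB97M-V/def2-TZVP to be its value at M06-2X/def2-TZVP: within 0.3 kcal/mol of that value eight times out of ten; the lower member stays the lower in 231 of 245 pairs that can be ranked; for a single reaction energy the median shift is 2.7 kcal/mol: at least twice a difference's 0.2 kcal/mol; the accuracy of either level is not what these counts test.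

In this pair the difference changes by 0.6 kcal/mol, outside the rule's 0.3 kcal/mol; at M06-2X/def2-TZVP as at ωB97M-V/def2-TZVP, the lower reaction energy belongs to the trifluoromethyl member.

How often such an estimate holds was counted on some computed cases of the class; for further cases it may hold less often.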